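Which groups sit on the reacting atoms of `N#Cc1cccc([N:5]=[N+:8]=[N-:9])c1.CN(C)[CH:4]=[CH2:7]>>CN(C)[C@@H:4]1[N:5](c2cccc(C#N)c2)[N:8]=[N:9][CH2:7]1`? C4 carries a dimethylamino group, and C7 is a methylene end. N5 carries the aryl ring, whose cyano group stands meta to the azide. Two bonds form, N5-C4 and N9-C7, and a ring of five atoms closes. As drawn, from left to right, this step is a 1,3-dipolar cycloaddition of an azide to an alkene.

How easy should the step be? The dimethylamino group should raise the highest occupied orbital of the alkene and make C7 the nucleophilic end. The cyano group should make the azide a slightly better electrophile. The forecaster reasoned that this match would make the step an easy one. The forecaster judged that bending the linear azide would be the main cost. The gas phase should push the barrier up slightly. The forecaster reasoned that two new carbon-nitrogen sigma bonds would replace two pi bonds. It expected a net release of energy with the lost conjugation of the amino group as a penalty.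

How high is the saddle point? What follows is electronic energy at ωB97M-V/def2-TZVP on geometries from B3LYP-D3(BJ)/def2-SVP in the gas phase, with each barrier counted from the separated molecules, wherever nothing else is named. The calculation finds a barrier that comes to 11.5 kcal/mol above the separated molecules, in electronic energy at ωB97M-V/def2-TZVP//B3LYP-D3(BJ)/def2-SVP in the gas phase. On the height of this saddle point, the blind forecast of 14.0 kcal/mol for the barrier in electronic energy above the separated molecules at ωB97M-V/def2-TZVP//B3LYP-D3(BJ)/def2-SVP in the gas phase proved 2.5 kcal/mol too high.

What do the other kinds of energy say? Zero-point energy is the vibrational energy that a molecule keeps even in its lowest state. With that term included, the saddle point stands at a barrier that comes to 12.6 kcal/mol above the separated molecules, in electronic energy with zero-point energy at ωB97M-V/def2-TZVP//B3LYP-D3(BJ)/def2-SVP in the gas phase. Next comes a barrier that comes to 12.3 kcal/mol above the separated molecules, in enthalpy at ωB97M-V/def2-TZVP//B3LYP-D3(BJ)/def2-SVP in the gas phase. Free energy enters with a barrier that comes to 24.8 kcal/mol above the separated molecules, in free energy (harmonic, 1 atm) at ωB97M-V/def2-TZVP//B3LYP-D3(BJ)/def2-SVP in the gas phase. The treatment of the low modes brings a barrier that comes to 26.1 kcal/mol above the separated molecules, in free energy (low modes after Grimme, 1 atm) at ωB97M-V/def2-TZVP//B3LYP-D3(BJ)/def2-SVP in the gas phase. The other standard state gives a barrier that comes to 22.9 kcal/mol above the separated molecules, in free energy (harmonic, 1 M) at ωB97M-V/def2-TZVP//B3LYP-D3(BJ)/def2-SVP in the gas phase. With the low modes treated as before, it gives a barrier that comes to 24.2 kcal/mol above the separated molecules, in free energy (low modes after Grimme, 1 M) at ωB97M-V/def2-TZVP//B3LYP-D3(BJ)/def2-SVP in the gas phase.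

What do other levels give on these structures? One set of structures, the saddle point and the minima on both sides as optimised at B3LYP-D3(BJ)/def2-SVP, gives a barrier in electronic energy above the separated molecules in the gas phase of 4.5 kcal/mol at B3LYP-D3(BJ)/def2-SVP, 8.7 kcal/mol at B3LYP/6-31G(d), 7.1 kcal/mol at PBE0-D3(BJ)/def2-TZVP, 12.0 kcal/mol at ωB97X-D/def2-TZVP and 11.5 kcal/mol at ωB97M-V/def2-TZVP. Taking them in turn, set against B3LYP-D3(BJ)/def2-SVP, B3LYP/6-31G(d)//B3LYP-D3(BJ)/def2-SVP raises the barrier, counted from the separated molecules, by 4.2 kcal/mol; both barriers are in electronic energy in the gas phase. Next, set against B3LYP-D3(BJ)/def2-SVP, PBE0-D3(BJ)/def2-TZVP//B3LYP-D3(BJ)/def2-SVP raises the barrier, counted from the separated molecules, by 2.6 kcal/mol; both barriers are in electronic energy in the gas phase. Finally, set against B3LYP-D3(BJ)/def2-SVP, ωB97X-D/def2-TZVP//B3LYP-D3(BJ)/def2-SVP raises the barrier, counted from the separated molecules, by 7.5 kcal/mol; both barriers are in electronic energy in the gas phase.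

And what does a continuum solvent do? Going from the gas phase to a conductor-like polarizable continuum model of toluene at B3LYP-D3(BJ)/def2-SVP, in electronic energy, moves the barrier, counted from the separated molecules, by 0.2 kcal/mol: the two values count as about the same, while going from the gas phase to the SMD (solvation model based on density) continuum model of toluene at B3LYP-D3(BJ)/def2-SVP, in electronic energy, lowers the barrier, counted from the separated molecules, by 1.7 kcal/mol. Likewise, going from the gas phase to a conductor-like polarizable continuum model of acetonitrile at B3LYP-D3(BJ)/def2-SVP, in electronic energy, moves the barrier, counted from the separated molecules, by 0.4 kcal/mol: the two values count as about the same, while going from the gas phase to the SMD (solvation model based on density) continuum model of acetonitrile at B3LYP-D3(BJ)/def2-SVP, in electronic energy, lowers the barrier, counted from the separated molecules, by 2.0 kcal/mol.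

Where does the step lead? It ends at `CN(C)[C@H]1CN=NN1c1cccc(C#N)c1`. The path shows a reaction energy that comes to -17.0 kcal/mol between the minima at the two ends of the path, in electronic energy at B3LYP-D3(BJ)/def2-SVP in the gas phase. It also shows a reaction energy that comes to -22.2 kcal/mol between the minima at the two ends of the path, in electronic energy at ωB97M-V/def2-TZVP//B3LYP-D3(BJ)/def2-SVP in the gas phase. The step has a reaction energy that comes to -30.0 kcal/mol between the separate, relaxed molecules of the two sides, in electronic energy at ωB97M-V/def2-TZVP//B3LYP-D3(BJ)/def2-SVP in the gas phase. The blind forecast of -30.0 kcal/mol for the reaction energy in electronic energy between the separate, relaxed molecules of the two sides at ωB97M-V/def2-TZVP//B3LYP-D3(BJ)/def2-SVP in the gas phase proved exactly right, which counts as a hit.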